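`COC(=O)O[C:8]1=[CH:1][C@H:3](C)[N:7]=[N:4][CH2:5]1`

A methyl group and one hydrogen sit on C3, and C5 is a methylene carbon bonded to C8, which bears the oxygen of a methyl carbonate group, in the step `COC(=O)O[C:8]1=[CH:1][C@H:3](C)[N:7]=[N:4][CH2:5]1>>COC(=O)O[C:8](/[CH:1]=[CH:3]/C)=[CH2:5].[N:7]#[N:4]`. The step drawn here, read from left to right, is a retro-Diels-Alder loss of dinitrogen from a 3,6-dihydropyridazine to a diene. The reactant `COC(=O)O[C:8]1=[CH:1][C@H:3](C)[N:7]=[N:4][CH2:5]1` is a six-membered ring with two neighbouring nitrogens. Its ring atoms run C8, C1, C3, N7, N4, C5, with one double bond between C8 and C1 and another between N7 and N4. C3 is a stereocentre as drawn. The product side holds two molecules. One is the open-chain diene `[CH2:5]=[C:8](/[CH:1]=[CH:3]/C)OC(=O)OC`, whose chain runs C5, C8, C1, C3, with the carbonate oxygen on an inner carbon and the methyl group on an end carbon. The C1-C3 double bond is drawn trans, and the diene has no stereocentre. The other molecule is dinitrogen, `[N:7]#[N:4]`, built from N7 and N4. Two bonds break, C3-N7 and C5-N4. C3-C1 rises to a double bond and C8-C5 rises to a double bond, while C1-C8 drops to a single bond. N4-N7 rises to a triple bond. The comparison is of electronic energies in the gas phase; by reaction energy is meant the difference between the separate, relaxed molecules of the two sides; the geometries come from B3LYP-D3(BJ)/def2-SVP and stay the same at both levels. This step's reaction energy reads -32.8 kcal/mol at B3LYP-D3(BJ)/def2-SVP and -36.3 kcal/mol at ωB97M-V/def2-TZVP: a shift of -3.5 kcal/mol. For this class (345 counted steps), the median shift is -5.0 kcal/mol, with eight of ten between -6.5 kcal/mol and -3.4 kcal/mol; this step is among those counted and lies inside that span. For a further step of this class, its reaction energy at B3LYP-D3(BJ)/def2-SVP less 5.0 kcal/mol stands for the one at ωB97M-V/def2-TZVP, with a margin of 1.6 kcal/mol, that span's farthest reach from its median; what the margin covers is the shift's spread among the counted steps, not the error of either level. On this step: -32.8 kcal/mol less 5.0 kcal/mol gives -37.8 kcal/mol; at ωB97M-V/def2-TZVP the calculation gives -36.3 kcal/mol; the difference, 1.5 kcal/mol, is inside the margin.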